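A: The step as drawn is `Cc1ccc([N+:2](=[CH2:9])[C-:5](C#N)[C:3](C)=[O:6])cc1>>Cc1ccc([N:2]2[CH2:9][O:6][C:3](C)=[C:5]2C#N)cc1`. N2 carries the methylphenyl ring, the methylene end C9 and the carbon C5, and it bears the formal positive charge. C5 bears the formal negative charge, the cyano group and the acetyl carbon C3, which holds a methyl group and O6.

B: And what class of step is that?

A: As drawn, from left to right, this step is a ring closure of an acyl azomethine ylide to a 4-oxazoline.

B: Which bonds have to change?

A: C9-O6 forms. The product is drawn with a five-membered ring. No bond breaks as drawn. N2-C9 drops to a single bond, C3-O6 drops to a single bond, and C5-C3 rises to a double bond.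

B: How far has the new bond come at the transition state, and where do the other three stand?

A: Charges are IAO charges and bond orders are Wiberg bond orders in the IAO basis, at B3LYP-D3(BJ)/def2-SVP. The optimised saddle point has C9-O6 at 2.05 Å at the transition state and C9-O6 with a bond order of 0.37. C9-O6 stands at 33% of its change in bond order. Around the forming ring, the same structure shows C5-C3 with a bond order of 1.33, N2-C9 with a bond order of 1.42 and C3-O6 with a bond order of 1.46.

B: Where does that place it between reactant and product?

A: This is an early transition state, and along the path the bonds change in one stage.

B: Which end of the new bond changes its charge on the way there, C9 or O6?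

A: The calculation has C9 with a charge of -0.19 e at the reactant end of the path and C9 with a charge of -0.03 e at the transition state. Beside these stand O6 with a charge of -0.47 e at the reactant end of the path and O6 with a charge of -0.44 e at the transition state.

B: How high is the climb, and how much does the choice of functional matter?

A: Unless something else is named, barriers are counted from the reactant at its lowest located minimum and given in free energy (low modes after Grimme, 1 M), in the gas phase, at ωB97M-V/def2-TZVP//B3LYP-D3(BJ)/def2-SVP. In the calculation, keeping the structures of the saddle point and of the minima on both sides as B3LYP-D3(BJ)/def2-SVP gave them, the barrier in free energy (low modes after Grimme, 1 M) above the reactant at its lowest located minimum in the gas phase is 7.5 kcal/mol at B3LYP-D3(BJ)/def2-SVP, 6.5 kcal/mol at B3LYP/6-31G(d), 8.4 kcal/mol at M06-2X/6-311+G(d,p), 7.0 kcal/mol at ωB97X-D/def2-SVP and 6.1 kcal/mol at ωB97M-V/def2-TZVP.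

B: Does a continuum medium move it?

A: At B3LYP-D3(BJ)/def2-SVP, in electronic energy, the SMD (solvation model based on density) continuum model of acetonitrile in place of the gas phase moves the barrier, counted from the reactant at its lowest located minimum, by 0.4 kcal/mol: the two values count as about the same.

B: Where does the step end?

A: The step closes with a -10.1 kcal/mol reaction energy in free energy (low modes after Grimme, 1 M) between the reactant and the product, each at its lowest located minimum at ωB97M-V/def2-TZVP//B3LYP-D3(BJ)/def2-SVP in the gas phase.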